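Before any calculation, the one thing to be trusted is the drawing, so begin there. In `COc1ccc([CH:1]=[N+:5]=[N-:6])cc1`, C1 carries one hydrogen and a ring with a methoxy group para to it, and from C1 the chain runs on to N5 and N6. N5 bears the positive formal charge and N6 the negative one. In `FC(F)(F)OC[C:9]#[CH:7]`, a triple bond joins C7 and C9. C7 carries hydrogen and nothing else, while C9 carries a methylene that bears the oxygen of a trifluoromethoxy group.

What has to be settled at the start is which atom can meet which. The ends of the diazo chain are C1 and N6, those of the triple bond are C7 and C9, and two pairings are possible. One is the substituted carbon at carbon path, `COc1ccc([CH:1]=[N+:5]=[N-:6])cc1.FC(F)(F)OC[C:9]#[CH:7]>>COc1ccc([C@@H:1]2[N:5]=[N:6][CH:7]=[C:9]2COC(F)(F)F)cc1`: C1-C9 forms, N6-C7 forms, and the ring closes to `COc1ccc([C@@H]2N=NC=C2COC(F)(F)F)cc1`. The other is the substituted carbon at nitrogen path, `COc1ccc([CH:1]=[N+:5]=[N-:6])cc1.FC(F)(F)OC[C:9]#[CH:7]>>COc1ccc([C@@H:1]2[N:5]=[N:6][C:9](COC(F)(F)F)=[CH:7]2)cc1`: C1-C7 forms, N6-C9 forms, and the ring closes to `COc1ccc([C@H:1]2[CH:7]=[C:9](COC(F)(F)F)[N:6]=[N:5]2)cc1`. Each product holds a five-membered ring. In both, C1-N5 drops to a single bond and C7-C9 drops to a double bond. The drawing alone gives no height for either path.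

What could be reasoned from the structures? The forecaster reasoned that the methoxyphenyl ring would make C1 the nucleophilic end of the chain. It reasoned that the trifluoromethoxymethyl group would pull on the triple bond through its methylene. The forecaster thought that C7 would then be the better acceptor for C1. It argued that pairing C1 with C7 would keep the aryl ring away from the branch on C9. The forecaster expected that the substituted carbon at nitrogen path would have the lower barrier.

Energies are given in electronic energy at ωB97M-V/def2-TZVP//B3LYP-D3(BJ)/def2-SVP in the gas phase and a barrier is counted from the separated molecules, unless something else is named. The blind forecast that the substituted carbon at nitrogen path would have the lower barrier does not hold: the barrier in electronic energy above the separated molecules at ωB97M-V/def2-TZVP//B3LYP-D3(BJ)/def2-SVP in the gas phase on the substituted carbon at carbon path, 12.8 kcal/mol, and that on the substituted carbon at nitrogen path, 12.0 kcal/mol, are about the same.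

How far apart are the two barriers, then? The barrier in electronic energy above the separated molecules at ωB97M-V/def2-TZVP//B3LYP-D3(BJ)/def2-SVP in the gas phase of the substituted carbon at nitrogen path and that of the substituted carbon at carbon path lie 0.8 kcal/mol apart, which counts as about the same. Does a difference of that size rank the paths? The substituted carbon at nitrogen path and the substituted carbon at carbon path lie too close to name a winner.

A barrier is one number for each path, and it says nothing about what the saddle point looks like. What has to be known next is how long the forming bonds are and how much of their bond order is already there. Bond orders are Wiberg bond orders in the IAO basis, at B3LYP-D3(BJ)/def2-SVP. Where on each path does the saddle point stand? The transition state is early in both paths.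

Now the details, one path at a time. The optimised structure has C1-C9 at 2.29 Å and N6-C7 at 2.23 Å at the transition state of the substituted carbon at carbon path. Distances alone can mislead, and a sceptic asks for bond orders beside them. C1-C9 has covered 28% of the way to its product bond order, and N6-C7 has covered 27% of the way to its product bond order. Does either bond of this pair stand out? At the transition state of the substituted carbon at carbon path, C1-C9 and N6-C7 are about equally far along.

The same questions go to the rival saddle point. The rival structure has C1-C7 at 2.21 Å and N6-C9 at 2.36 Å at the transition state of the substituted carbon at nitrogen path. Its bond orders come next: C1-C7 has covered 30% of the way to its product bond order, and N6-C9 has covered 21% of the way to its product bond order.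

What do the far ends of the two paths show? The reaction energy in electronic energy between the separate, relaxed molecules of the two sides at ωB97M-V/def2-TZVP//B3LYP-D3(BJ)/def2-SVP in the gas phase on the substituted carbon at carbon path, -56.4 kcal/mol, and that on the substituted carbon at nitrogen path, -56.6 kcal/mol, are about the same.

One check remains. What do the two barriers come to with the method behind the geometries? The barrier in electronic energy above the separated molecules at B3LYP-D3(BJ)/def2-SVP in the gas phase on the substituted carbon at carbon path, 8.7 kcal/mol, and that on the substituted carbon at nitrogen path, 8.7 kcal/mol, are about the same.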